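`C[Si](C)(C)O/[C:6](=[CH:2]/[O:8][C:3](C)=O)[C:7](C)=[O:1]>>C[Si](C)(C)O/[C:6]([CH:2]=[O:8])=[C:7](\C)[O:1][C:3](C)=O`

`C[C:3](=O)[O:8]/[CH:2]=[C:6](/c1ccncc1)[C:7](C)=[O:1]>>C[C:3](=O)[O:1]/[C:7](C)=[C:6](/c1ccncc1)[CH:2]=[O:8]`

The two reactions shown share their class: either one, taken from left to right as drawn, is a 1,5-shift of an acyl group between the two oxygens of an enol ester of a 1,3-dicarbonyl compound.

The trimethylsiloxy member and the 4-pyridyl member share a chain of five atoms, O8, C2, C6, C7 and O1, and an acetyl group whose carbonyl carbon is C3. On the left-hand side of each reaction, the acetyl group stands on O8, which makes an enol ester of the C2 end of the chain, and C7 with O1 is the carbonyl of a methyl ketone. On the right-hand side, the acetyl group stands on O1, which makes an enol ester of the C7 end, and C2 with O8 is an aldehyde group. In both reactions, O1-C3 is the new bond and O8-C3 is lost. C2-O8 rises to a double bond and C6-C2 drops to a single bond. C7-C6 rises to a double bond and O1-C7 drops to a single bond.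

The one group that is changed stands on C6, on both sides of each reaction. The trimethylsiloxy member has a trimethylsiloxy group there, bonded through its oxygen. The 4-pyridyl member has a ring of six atoms there, bonded through the ring carbon opposite the ring nitrogen. C6 is itself an atom whose bonds change, as C7-C6 and C6-C2 both end on it. The group is next to C2 and C7, and O1, O8 and C3 lie further off.

The four numbers rest on the structures optimised at B3LYP-D3(BJ)/def2-SVP; gas phase and electronic energy are common to the four reaction energies; two reaction energies within 1.0 kcal/mol of each other are too close to call; otherwise the more negative one is named as the lower; both reaction energies are defined alike: the difference between the reactant and the product, each at its lowest located minimum, with the left-hand side subtracted.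

At B3LYP-D3(BJ)/def2-SVP the trimethylsiloxy member shows a reaction energy of 1.1 kcal/mol, the 4-pyridyl member one of 2.6 kcal/mol; the two differ by 1.5 kcal/mol, with the trimethylsiloxy member the lower.

The trimethylsiloxy member has a reaction energy of 1.3 kcal/mol at ωB97M-V/def2-TZVP, the 4-pyridyl member one of 2.2 kcal/mol; with a difference of 0.9 kcal/mol no lower member is named.

Subtracting the trimethylsiloxy member's reaction energy from the 4-pyridyl member's gives the energy of a formal exchange: the 4-pyridyl member's reaction forwards, the trimethylsiloxy member's backwards.

The trimethylsiloxy member's reaction energy shifts by +0.2 kcal/mol between B3LYP-D3(BJ)/def2-SVP and ωB97M-V/def2-TZVP; the 4-pyridyl member's shifts by -0.4 kcal/mol: the difference goes from +1.5 kcal/mol to +0.9 kcal/mol, a change of 0.6 kcal/mol.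

Within the class (310 counted pairs from 234 reactions), 0.3 kcal/mol is the median size of a difference's change, 0.3 kcal/mol that of a reaction energy's shift; in eight pairs out of ten the change is 0.8 kcal/mol or less; of 83 pairs with a lower member at B3LYP-D3(BJ)/def2-SVP, that member is still the lower at ωB97M-V/def2-TZVP in 56, the other one in none, and the call is too close in 27; that count includes this pair.

For one more pair from the class, the difference at B3LYP-D3(BJ)/def2-SVP serves as the estimate at ωB97M-V/def2-TZVP, to within 0.8 kcal/mol eight times out of ten; the lower member stays the lower in 56 of 83 pairs that can be ranked; single reaction energies are shifted no more than differences in this class: 0.3 kcal/mol against 0.3 kcal/mol in the median; whether either level is right in itself, these counts do not say.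

Held against that rule, this pair's difference changes by 0.6 kcal/mol, within the rule's 0.8 kcal/mol; at B3LYP-D3(BJ)/def2-SVP the lower reaction energy belongs to the trimethylsiloxy member; at ωB97M-V/def2-TZVP the call is too close.

How often such an estimate holds was counted on some computed cases of the class; for further cases it may hold less often.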